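Start with what sits at the reacting atoms in `COC(=O)[CH:5]=[N+:1]=[N-:6].N#C[C:7]#[C:3]C#N>>COC(=O)[C@@H:5]1[N:1]=[N:6][C:3](C#N)=[C:7]1C#N`. As drawn, from left to right, this step is a 1,3-dipolar cycloaddition of a diazo compound to an alkyne.

What do you see on the left? The diazo compound has three reacting atoms in a row: C5, N1 and N6. C5 carries one hydrogen and a methyl ester group, attached through the ester's carbonyl carbon. N1, in the middle, bears the formal positive charge, and N6, at the end, bears the formal negative charge. And the other molecule? It is an alkyne whose triple-bonded carbons, C7 and C3, each carry a cyano group. Both ends of the alkyne bear the same group, so the labels alone tell C7 from C3.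

Now, which bonds change? Two bonds form. C5-C7 joins the carbon end of the diazo compound to one alkyne carbon, and N6-C3 joins its terminal nitrogen to the other. Two drawn bonds change their order as well: C5-N1 drops to a single bond, and C7-C3 drops to a double bond. Does anything leave? You can count the atoms on both sides, and every atom of the two molecules is still there.

What is new in the product? You find a five-membered ring, closed from C5, N1, N6, C3 and C7, and it carries no formal charges. C5 is drawn as a stereocentre, bearing its hydrogen and ester group, and the ring holds a nitrogen-nitrogen double bond and a carbon-carbon double bond with a cyano group at each end.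

The geometries come from B3LYP-D3(BJ)/def2-SVP; the barriers, electronic energies in the gas phase, count from the separated molecules. Between B3LYP-D3(BJ)/def2-SVP and B3LYP-D3(BJ)/def2-TZVP this step's barrier moves by +2.3 kcal/mol: from 11.2 kcal/mol to 13.5 kcal/mol. Over 226 steps of the class, computed alike, that change has a median of +2.8 kcal/mol; its middle eight tenths run from +1.8 kcal/mol to +4.6 kcal/mol: this step lies inside that span. What to allow for on a next step of this class computed alike: 1.8 kcal/mol around the barrier at B3LYP-D3(BJ)/def2-SVP with the class's median added, as in eight of ten or more of these steps. On this step itself 11.2 kcal/mol with the median added gives 14.0 kcal/mol, 0.5 kcal/mol from the 13.5 kcal/mol at B3LYP-D3(BJ)/def2-TZVP: within that allowance.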